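`C/[CH:1]=[CH:6]/[CH2:9][CH2:5]/[CH:8]=[CH:2]/c1cccc(F)c1`

The structures as drawn settle a good deal before any energy enters. The reactant is an open chain with two double bonds. C1 carries a methyl group and is doubly bonded to C6. C2 carries a phenyl ring with fluorine at a meta position and is doubly bonded to C8. Between the two double bonds lie the methylene carbons C9 and C5, which are joined to each other, with C9 attached to C6 and C5 attached to C8. The reaction as drawn is `C/[CH:1]=[CH:6]/[CH2:9][CH2:5]/[CH:8]=[CH:2]/c1cccc(F)c1>>C[C@@H:1]([CH:6]=[CH2:9])[C@@H:2](c1cccc(F)c1)[CH:8]=[CH2:5]`. Comparing the two sides, C1-C2 forms and C9-C5 breaks, while C6-C9 and C5-C8 each rise to a double bond and C1-C6 and C8-C2 each drop to a single bond. In the product, C1 and C2 are joined directly, and each of them carries a vinyl group.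

As drawn, from left to right, this step is a Cope rearrangement.

The forecaster expected the path to run in one stage. It reasoned that the aryl ring on C2 should let its allyl fragment tolerate a dissociative geometry, so C9-C5 would change before C1-C2. The transition state should sit near the middle of the path. The forecaster also thought that the aryl ring should lower the barrier somewhat against an unsubstituted case.

The bonds to follow are C1-C2 and C9-C5, and by bond order is meant the Wiberg bond order in the IAO basis. Unless something else is named, an energy here is an electronic energy at B3LYP-D3(BJ)/def2-SVP in the gas phase and a barrier is counted from the minimum at the reactant end of the path.

Look at C1 and C2, then at C9 and C5. Once 4% of the stretch of the path in which the bonds change lies behind, the electronic energy at B3LYP-D3(BJ)/def2-SVP in the gas phase has come to 10.7 kcal/mol above the minimum at the reactant end of the path; C1-C2 measures 2.57 Å (bond order 0.05), C9-C5 measures 1.64 Å (0.92).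

Where does the transition state lie? The transition state comes at 52% of the stretch of the path in which the bonds change. The blind forecast that the transition state would be central holds: early or late is judged here by the bond orders: on average the two forming and breaking bonds have come 55% of their way at the transition state (early under 40%, late over 60%), which makes it central; the place on the way, in per cent of the stretch, is a second measure.

How high is the transition state? The calculation gives a barrier of 39.1 kcal/mol in electronic energy above the minimum at the reactant end of the path at ωB97M-V/def2-TZVP//B3LYP-D3(BJ)/def2-SVP in the gas phase. Beside it stands a barrier of 33.6 kcal/mol in electronic energy above the minimum at the reactant end of the path at B3LYP-D3(BJ)/def2-SVP in the gas phase. The blind forecast of 31.0 kcal/mol for the barrier in electronic energy above the minimum at the reactant end of the path at B3LYP-D3(BJ)/def2-SVP in the gas phase was 2.6 kcal/mol too low.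

How far along the stretch does each of the two bonds reach its midpoint? C1-C2 is half changed at 56% of the stretch of the path in which the bonds change, and C9-C5 is half changed at 42% of that stretch. The blind forecast that C9-C5 would change before C1-C2 along the path has the numbers leaning for it: they put C9-C5 ahead, though not by enough on every measure for a firm call. As to the course of the path, the forecast that the path would run in one stage holds: along the path the bonds change in one stage.

The atoms to watch remain C1 and C2, with C9 and C5 beside them. Once 76% of the stretch of the path in which the bonds change lies behind, the electronic energy at B3LYP-D3(BJ)/def2-SVP in the gas phase has come to 27.2 kcal/mol above the minimum at the reactant end of the path; C1-C2 measures 1.89 Å (bond order 0.72), C9-C5 measures 2.50 Å (0.12).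

The point at 76% of that stretch is not the path's end: its energy stands 19.2 kcal/mol above the minimum at the product end of the path. The step carries a reaction energy that comes to 8.0 kcal/mol in electronic energy between the minima at the two ends of the path at B3LYP-D3(BJ)/def2-SVP in the gas phase.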